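`C[n:1]1[n:8][n:6][c:5](-c2ccc(C3CCC3)cc2)[n:4]1`

How high is the barrier for this tetrazole to lose dinitrogen, and what does that number really mean?

Let us start with the drawing. The five-membered ring carries a methyl group on N1 and, on C5, a phenyl ring bearing a cyclobutyl group at its para position. N4 lies between N1 and C5, and N8 and N6 complete the ring. Here is the step as drawn: `C[n:1]1[n:8][n:6][c:5](-c2ccc(C3CCC3)cc2)[n:4]1>>C[N-:1][N+:4]#[C:5]c1ccc(C2CCC2)cc1.[N:8]#[N:6]`. As drawn, from left to right, this step is a loss of dinitrogen from a 2,5-disubstituted tetrazole to a nitrile imine. The bonds C5-N6 and N1-N8 break. N8 and N6 leave as dinitrogen, and N1, N4 and C5 remain as a chain carrying the two groups.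

What would one guess from these structures alone? The forecaster reasoned that the cost would come from disrupting the aromatic ring and breaking two ring bonds. It reasoned that the developing triple bond of dinitrogen would repay only part of that cost at the transition state. The forecaster expected the products to lie above the reactant in electronic energy. It argued that dinitrogen would be very stable but that the nitrile imine would be a reactive, charge-separated dipole.

Now we need a convention. What follows is electronic energy at ωB97M-V/def2-TZVP on geometries from B3LYP-D3(BJ)/def2-SVP in the gas phase wherever nothing else is named, with each barrier counted from the reactant at its lowest located minimum. The calculation finds a barrier of 51.6 kcal/mol in electronic energy above the reactant at its lowest located minimum at ωB97M-V/def2-TZVP//B3LYP-D3(BJ)/def2-SVP in the gas phase. Concerning this climb, the blind forecast of 43.0 kcal/mol for the barrier in electronic energy above the reactant at its lowest located minimum at ωB97M-V/def2-TZVP//B3LYP-D3(BJ)/def2-SVP in the gas phase lies 8.6 kcal/mol under the calculated value.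

Next, keep the same saddle point and change only the kind of energy. The first stop is a barrier of 47.8 kcal/mol in electronic energy with zero-point energy above the reactant at its lowest located minimum at ωB97M-V/def2-TZVP//B3LYP-D3(BJ)/def2-SVP in the gas phase. The enthalpy of activation is the enthalpy difference between the transition state and the reactant: electronic energy plus zero-point and thermal energy, with the pressure-volume term included. The second stop is a barrier of 48.5 kcal/mol in enthalpy above the reactant at its lowest located minimum at ωB97M-V/def2-TZVP//B3LYP-D3(BJ)/def2-SVP in the gas phase. The third is a barrier of 46.9 kcal/mol in free energy (harmonic, 1 atm) above the reactant at its lowest located minimum at ωB97M-V/def2-TZVP//B3LYP-D3(BJ)/def2-SVP in the gas phase. Treatment of the low modes then yields a barrier of 47.1 kcal/mol in free energy (low modes after Grimme, 1 atm) above the reactant at its lowest located minimum at ωB97M-V/def2-TZVP//B3LYP-D3(BJ)/def2-SVP in the gas phase. The standard state comes at the end, with a barrier of 46.9 kcal/mol in free energy (harmonic, 1 M) above the reactant at its lowest located minimum at ωB97M-V/def2-TZVP//B3LYP-D3(BJ)/def2-SVP in the gas phase and a barrier of 47.1 kcal/mol in free energy (low modes after Grimme, 1 M) above the reactant at its lowest located minimum at ωB97M-V/def2-TZVP//B3LYP-D3(BJ)/def2-SVP in the gas phase.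

There remains the question of where the count begins. The minimum at the reactant end of the path is a starting point of its own, and from it we read a barrier of 51.6 kcal/mol in electronic energy above the minimum at the reactant end of the path at ωB97M-V/def2-TZVP//B3LYP-D3(BJ)/def2-SVP in the gas phase.

Finally, where does the step lead? The path closes on a reaction energy of 26.6 kcal/mol in electronic energy between the minima at the two ends of the path at ωB97M-V/def2-TZVP//B3LYP-D3(BJ)/def2-SVP in the gas phase. The same ends show a reaction energy of 25.1 kcal/mol in electronic energy between the minima at the two ends of the path at B3LYP-D3(BJ)/def2-SVP in the gas phase. The step costs a reaction energy of 28.3 kcal/mol in electronic energy between the separate, relaxed molecules of the two sides at ωB97M-V/def2-TZVP//B3LYP-D3(BJ)/def2-SVP in the gas phase. The blind forecast of 24.0 kcal/mol for the reaction energy in electronic energy between the separate, relaxed molecules of the two sides at ωB97M-V/def2-TZVP//B3LYP-D3(BJ)/def2-SVP in the gas phase lies 4.3 kcal/mol under the calculated value.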